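Student: How high is the barrier of this reaction, when one saddle point seems to carry several different numbers?

Tutor: Let us begin with the two molecules, `CN(C)[c:8]1nc[cH:9][n:1][n:5]1` and `FC(F)(F)C[C:2]#[CH:4]`. The molecule with the dimethylamino group has a six-membered ring. In that ring, C8 bears the dimethylamino group and is bonded to N5, while C9 bears a hydrogen and is bonded to N1. N1 and N5 are neighbours. In the open-chain partner, C2 bears a methylene group that leads on to the trifluoromethyl group, and C4 is the terminal carbon with its hydrogen. The full change as drawn is `CN(C)[c:8]1nc[cH:9][n:1][n:5]1.FC(F)(F)C[C:2]#[CH:4]>>CN(C)[c:8]1nc[cH:9][cH:4][c:2]1CC(F)(F)F.[N:1]#[N:5]`. Reading across, C8-C2 and C9-C4 form, and C8-N5 and N1-C9 break.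

The step drawn here, read from left to right, is a Diels-Alder reaction of a triazine or pyridazine with an alkyne in which dinitrogen leaves in the same kinetic step. From the saddle point the path followed at this level leads down to the aromatic ring and dinitrogen and passes the bicyclic adduct's geometry without stopping at a minimum.

So how high is the climb to the saddle point? How does that height move from one kind of energy to the next? And from which zero is it counted? One convention has to come before any number.

The setting, unless another is named: electronic energy, ωB97M-V/def2-TZVP//B3LYP-D3(BJ)/def2-SVP, the gas phase, with a barrier measured from the separated molecules. For this step the calculation gives a 25.6 kcal/mol barrier at ωB97M-V/def2-TZVP//B3LYP-D3(BJ)/def2-SVP in the gas phase, in electronic energy, above the separated molecules.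

Now go through the kinds of energy one at a time. Zero-point energy is the energy of vibration that every molecule retains even at absolute zero. With that term in place, the calculation arrives at a 26.4 kcal/mol barrier at ωB97M-V/def2-TZVP//B3LYP-D3(BJ)/def2-SVP in the gas phase, in electronic energy with zero-point energy, above the separated molecules. Enthalpy comes next, with a 25.8 kcal/mol barrier at ωB97M-V/def2-TZVP//B3LYP-D3(BJ)/def2-SVP in the gas phase, in enthalpy, above the separated molecules. Free energy brings a 40.1 kcal/mol barrier at ωB97M-V/def2-TZVP//B3LYP-D3(BJ)/def2-SVP in the gas phase, in free energy (harmonic, 1 atm), above the separated molecules. A different treatment of the low modes gives a 40.9 kcal/mol barrier at ωB97M-V/def2-TZVP//B3LYP-D3(BJ)/def2-SVP in the gas phase, in free energy (low modes after Grimme, 1 atm), above the separated molecules. Turning to the standard state, the harmonic treatment gives a 38.2 kcal/mol barrier at ωB97M-V/def2-TZVP//B3LYP-D3(BJ)/def2-SVP in the gas phase, in free energy (harmonic, 1 M), above the separated molecules. The same standard state with the low modes after Grimme gives a 39.0 kcal/mol barrier at ωB97M-V/def2-TZVP//B3LYP-D3(BJ)/def2-SVP in the gas phase, in free energy (low modes after Grimme, 1 M), above the separated molecules.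

Every number so far starts from the separated molecules. The two partners also form a complex, and that complex is a second zero. Counted from it, the calculation has a 31.8 kcal/mol barrier at ωB97M-V/def2-TZVP//B3LYP-D3(BJ)/def2-SVP in the gas phase, in electronic energy, above the complex of the two partners. With zero-point energy, this zero carries a 31.9 kcal/mol barrier at ωB97M-V/def2-TZVP//B3LYP-D3(BJ)/def2-SVP in the gas phase, in electronic energy with zero-point energy, above the complex of the two partners. Enthalpy places the saddle point at a 30.6 kcal/mol barrier at ωB97M-V/def2-TZVP//B3LYP-D3(BJ)/def2-SVP in the gas phase, in enthalpy, above the complex of the two partners. Free energy gives a 35.5 kcal/mol barrier at ωB97M-V/def2-TZVP//B3LYP-D3(BJ)/def2-SVP in the gas phase, in free energy (harmonic, 1 atm), above the complex of the two partners. How far apart do the two zeros lie? Counted from the complex of the two partners the barrier in electronic energy at B3LYP-D3(BJ)/def2-SVP in the gas phase is 9.2 kcal/mol higher than counted from the separated molecules. One caution: in a basis of this size each partner borrows the other's basis functions once the two are close, which lowers the complex and the transition state by a few kcal/mol against the separated molecules (basis-set superposition).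

Where does the step lead? The step has a -83.1 kcal/mol reaction energy at B3LYP-D3(BJ)/def2-SVP in the gas phase, in electronic energy, between the minima at the two ends of the path. It also has a -88.1 kcal/mol reaction energy at ωB97M-V/def2-TZVP//B3LYP-D3(BJ)/def2-SVP in the gas phase, in electronic energy, between the minima at the two ends of the path.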